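`CO[C:9](=O)[C@@:2]1(C)[CH:7]=[CH:3][C:4](C#N)=[CH:6]1`

I start with what is drawn. C2 is a ring carbon that carries two groups: a methyl group and the ester group, attached through its carbonyl carbon C9. The ring has five atoms. The neighbours of C2 in the ring are C7 and C6, and each of them bears one hydrogen. The cyano group stands on C4, and C3 bears a hydrogen. Now I write the step down: `CO[C:9](=O)[C@@:2]1(C)[CH:7]=[CH:3][C:4](C#N)=[CH:6]1>>CO[C:9](=O)[C@@H:7]1[C:2](C)=[CH:6][C:4](C#N)=[CH:3]1`. As drawn, from left to right, this step is a [1,5]-sigmatropic shift of an acyl group around a cyclopentadiene ring.

I read off the bonds. C9-C7 forms. C9-C2 breaks. C2-C6 rises to a double bond. C3-C4 rises to a double bond. C7-C3 drops to a single bond. C4-C6 drops to a single bond. The methyl group stays on C2, and the cyano group stays on C4.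

The saddle point and the minima on both sides were optimised at B3LYP-D3(BJ)/def2-SVP in gas phase. Every other level here is a single point on those geometries. How high is the barrier? What is the reaction energy? How far do these numbers differ from level to level?

I begin with the level of the geometries. What follows is electronic energy at B3LYP-D3(BJ)/def2-SVP in the gas phase, with each barrier counted from the reactant at its lowest located minimum, wherever nothing else is named. The step faces a 27.8 kcal/mol barrier in electronic energy above the reactant at its lowest located minimum at B3LYP-D3(BJ)/def2-SVP in the gas phase. Its balance is a reaction energy that comes to -4.4 kcal/mol in electronic energy between the reactant and the product, each at its lowest located minimum at B3LYP-D3(BJ)/def2-SVP in the gas phase.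

I take the hybrid functionals now. B3LYP/6-31G(d) is my first single point. It yields a 27.8 kcal/mol barrier in electronic energy above the reactant at its lowest located minimum at B3LYP/6-31G(d)//B3LYP-D3(BJ)/def2-SVP in the gas phase. For the balance I note a reaction energy that comes to -4.9 kcal/mol in electronic energy between the reactant and the product, each at its lowest located minimum at B3LYP/6-31G(d)//B3LYP-D3(BJ)/def2-SVP in the gas phase. Going from B3LYP-D3(BJ)/def2-SVP to B3LYP/6-31G(d)//B3LYP-D3(BJ)/def2-SVP, in electronic energy in the gas phase, moves the barrier, counted from the reactant at its lowest located minimum, by 0.0 kcal/mol: the two values count as about the same.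

On to PBE0-D3(BJ)/def2-TZVP. The step now faces a 26.9 kcal/mol barrier in electronic energy above the reactant at its lowest located minimum at PBE0-D3(BJ)/def2-TZVP//B3LYP-D3(BJ)/def2-SVP in the gas phase. I write beside it a reaction energy that comes to -4.3 kcal/mol in electronic energy between the reactant and the product, each at its lowest located minimum at PBE0-D3(BJ)/def2-TZVP//B3LYP-D3(BJ)/def2-SVP in the gas phase. Going from B3LYP-D3(BJ)/def2-SVP to PBE0-D3(BJ)/def2-TZVP//B3LYP-D3(BJ)/def2-SVP, in electronic energy in the gas phase, moves the barrier, counted from the reactant at its lowest located minimum, by 0.9 kcal/mol: the two values count as about the same.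

M06-2X/6-311+G(d,p) is my next stop. I get a 29.0 kcal/mol barrier in electronic energy above the reactant at its lowest located minimum at M06-2X/6-311+G(d,p)//B3LYP-D3(BJ)/def2-SVP in the gas phase. The balance comes out as a reaction energy that comes to -3.0 kcal/mol in electronic energy between the reactant and the product, each at its lowest located minimum at M06-2X/6-311+G(d,p)//B3LYP-D3(BJ)/def2-SVP in the gas phase. Going from B3LYP-D3(BJ)/def2-SVP to M06-2X/6-311+G(d,p)//B3LYP-D3(BJ)/def2-SVP, in electronic energy in the gas phase, raises the barrier, counted from the reactant at its lowest located minimum, by 1.2 kcal/mol.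

Two levels remain, and I take ωB97X-D/6-311+G(d,p) now. The calculation finds a 30.4 kcal/mol barrier in electronic energy above the reactant at its lowest located minimum at ωB97X-D/6-311+G(d,p)//B3LYP-D3(BJ)/def2-SVP in the gas phase. Beside that stands a reaction energy that comes to -3.6 kcal/mol in electronic energy between the reactant and the product, each at its lowest located minimum at ωB97X-D/6-311+G(d,p)//B3LYP-D3(BJ)/def2-SVP in the gas phase. Going from B3LYP-D3(BJ)/def2-SVP to ωB97X-D/6-311+G(d,p)//B3LYP-D3(BJ)/def2-SVP, in electronic energy in the gas phase, raises the barrier, counted from the reactant at its lowest located minimum, by 2.6 kcal/mol.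

I close with ωB97M-V/def2-TZVP. The step has a 30.4 kcal/mol barrier in electronic energy above the reactant at its lowest located minimum at ωB97M-V/def2-TZVP//B3LYP-D3(BJ)/def2-SVP in the gas phase. Its balance is a reaction energy that comes to -3.2 kcal/mol in electronic energy between the reactant and the product, each at its lowest located minimum at ωB97M-V/def2-TZVP//B3LYP-D3(BJ)/def2-SVP in the gas phase. Going from B3LYP-D3(BJ)/def2-SVP to ωB97M-V/def2-TZVP//B3LYP-D3(BJ)/def2-SVP, in electronic energy in the gas phase, raises the barrier, counted from the reactant at its lowest located minimum, by 2.6 kcal/mol.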